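A: When people quote "the barrier" for this ring opening, which number are they giving me?

B: Begin with the bonds that have to change in `C[C@H:4]1[CH2:2][C:3](c2ccc([N+](=O)[O-])cc2)=[N:1]1>>C/[CH:4]=[N:1]/[C:3](c1ccc([N+](=O)[O-])cc1)=[CH2:2]`. C2-C4 breaks. C2-C3 rises to a double bond, N1-C4 rises to a double bond, and C3-N1 drops to a single bond. The four-membered ring as drawn becomes an open chain. The step drawn here, read from left to right, is a four-electron ring opening of a 1-azetine.

Several things are open now. How high is the saddle point between these two structures? What does that height read in each kind of energy? From which point is it counted? And where does the step lead?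

Let us settle the footing before any number: energies are given in electronic energy at ωB97M-V/def2-TZVP//B3LYP-D3(BJ)/def2-SVP in the gas phase, unless something else is named, and a barrier is counted from the reactant at its lowest located minimum. On that footing the calculation finds a barrier of 34.6 kcal/mol in electronic energy above the reactant at its lowest located minimum at ωB97M-V/def2-TZVP//B3LYP-D3(BJ)/def2-SVP in the gas phase.

Now take the kinds of energy one at a time, starting from that value. With zero-point energy in the count, the saddle point carries a barrier of 32.5 kcal/mol in electronic energy with zero-point energy above the reactant at its lowest located minimum at ωB97M-V/def2-TZVP//B3LYP-D3(BJ)/def2-SVP in the gas phase. Going from electronic energy to electronic energy with zero-point energy at B3LYP-D3(BJ)/def2-SVP in the gas phase lowers the barrier, counted from the reactant at its lowest located minimum, by 2.1 kcal/mol.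

Next comes enthalpy. The enthalpy of activation is the difference in enthalpy between the transition state and the reactant. For this ring opening the computed value is a barrier of 32.7 kcal/mol in enthalpy above the reactant at its lowest located minimum at ωB97M-V/def2-TZVP//B3LYP-D3(BJ)/def2-SVP in the gas phase. Going from electronic energy to enthalpy at B3LYP-D3(BJ)/def2-SVP in the gas phase lowers the barrier, counted from the reactant at its lowest located minimum, by 2.0 kcal/mol.

Free energy is the next kind to look at. The harmonic treatment yields a barrier of 32.3 kcal/mol in free energy (harmonic, 1 atm) above the reactant at its lowest located minimum at ωB97M-V/def2-TZVP//B3LYP-D3(BJ)/def2-SVP in the gas phase. Going from electronic energy to free energy (harmonic, 1 atm) at B3LYP-D3(BJ)/def2-SVP in the gas phase lowers the barrier, counted from the reactant at its lowest located minimum, by 2.3 kcal/mol. With the low modes treated apart, the saddle point has a barrier of 32.3 kcal/mol in free energy (low modes after Grimme, 1 atm) above the reactant at its lowest located minimum at ωB97M-V/def2-TZVP//B3LYP-D3(BJ)/def2-SVP in the gas phase.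

The standard state is the remaining setting. The harmonic treatment then yields a barrier of 32.3 kcal/mol in free energy (harmonic, 1 M) above the reactant at its lowest located minimum at ωB97M-V/def2-TZVP//B3LYP-D3(BJ)/def2-SVP in the gas phase. With the low modes treated apart, the calculation arrives at a barrier of 32.3 kcal/mol in free energy (low modes after Grimme, 1 M) above the reactant at its lowest located minimum at ωB97M-V/def2-TZVP//B3LYP-D3(BJ)/def2-SVP in the gas phase.

Now, from where is the count taken? Every barrier so far starts from the zero named at the outset. The path also has a minimum at its reactant end, a starting point of its own, and counting from it the calculation gives a barrier of 34.6 kcal/mol in electronic energy above the minimum at the reactant end of the path at ωB97M-V/def2-TZVP//B3LYP-D3(BJ)/def2-SVP in the gas phase.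

That leaves the destination of the step. The calculated path shows a reaction energy in electronic energy between the minima at the two ends of the path at B3LYP-D3(BJ)/def2-SVP in the gas phase that comes to -5.4 kcal/mol. Its computed profile shows a reaction energy in electronic energy between the minima at the two ends of the path at ωB97M-V/def2-TZVP//B3LYP-D3(BJ)/def2-SVP in the gas phase that comes to -1.5 kcal/mol.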